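Bonds to make and break in `[NH:9]=[CH2:7].C=[C:8]=[CH:5][CH:3](N)N>>C=[C:8]([CH:5]=[C:3](N)N)[CH2:7][NH2:9]`: make C7-C8 and N9-H3, break C3-H3. What is called its class here: steps of two public data sets, computed anew, whose bonds form, break and change in order between the same elements and in the same pattern as this one's.

Two molecules go in. One is the imine `[CH2:7]=[NH:9]`: C7 is a methylene carbon with two hydrogens, N9 carries one hydrogen, and C7-N9 is drawn as a double bond. Neither C7 nor N9 carries any substituent beyond those hydrogens. The other is the allene `C=[C:8]=[CH:5][CH:3](N)N`. Read along its chain: a methylene end is doubly bonded to C8, C8 is doubly bonded to C5, and C5 carries one hydrogen and a single bond to C3. C8 is the central allene carbon and bears no hydrogen. C3 bears both amino groups, and H3 is its one hydrogen.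

Now the changes, as drawn. The imine carbon C7 attaches to the central allene carbon C8, giving the new C7-C8 bond. H3 passes from C3 to the imine nitrogen: C3-H3 breaks and N9-H3 forms. C7-N9 drops to a single bond. C8-C5 drops to a single bond as well, and C3-C5 rises to a double bond. The double bond between C8 and its methylene end is drawn on both sides of the reaction. At the saddle point the reacting atoms form a ring of six atoms: C3, H3, N9, C7, C8 and C5.

New in the product `C=[C:8]([CH:5]=[C:3](N)N)[CH2:7][NH2:9]`: a primary amine, with N9 now bearing two hydrogens and C7 a methylene between N9 and C8, and a double bond at C3, which keeps its two amino groups and has lost its hydrogen.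

The geometries come from B3LYP-D3(BJ)/def2-SVP; the barriers, electronic energies in the gas phase, count from the separated molecules. -6.1 kcal/mol: by so much this step's barrier moves from B3LYP/def2-SVP, 26.1 kcal/mol, to B3LYP-D3(BJ)/def2-SVP, 20.0 kcal/mol. The class's own record, 52 steps computed alike: a median move of -6.9 kcal/mol, eight of ten from -8.7 kcal/mol to -5.7 kcal/mol: this step lies inside that span. In eight of ten or more of these steps the class's median, added to the barrier at B3LYP/def2-SVP, gave the barrier at B3LYP-D3(BJ)/def2-SVP to within 1.8 kcal/mol: on a next step of the class computed alike allow for that much. For this step too the sum came within the allowance: 19.2 kcal/mol, 0.8 kcal/mol from its barrier at B3LYP-D3(BJ)/def2-SVP; with nothing added the two barriers lie 6.1 kcal/mol apart; this step is one of the 52 steps counted.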